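`CC(=O)O/[CH:9]=[CH:8]/[CH:6]=[CH2:4].O=[N+]([O-])[CH:3]=[CH2:7]`

Let us start at the board with the diene, `[CH2:4]=[CH:6]/[CH:8]=[CH:9]/OC(C)=O`, which stays the same in all four members. Along its chain we label the carbons C4, C6, C8 and C9. An acetoxy group is bonded to C9 through its single-bonded oxygen, while C4 is a bare methylene end. The other partner is an alkene with two labelled carbons. C7 is again a methylene end, and C3 carries the one group that changes from member to member.

Now we draw the arrows. Two bonds form, C4-C7 and C9-C3, and the reacting atoms make a ring of six atoms at the transition state. C6-C8 rises to a double bond, while C4-C6, C8-C9 and C7-C3 each drop to a single bond. We write the nitro member out in full: `CC(=O)O/[CH:9]=[CH:8]/[CH:6]=[CH2:4].O=[N+]([O-])[CH:3]=[CH2:7]>>CC(=O)O[C@@H:9]1[CH:8]=[CH:6][CH2:4][CH2:7][C@H:3]1[N+](=O)[O-]`. In every product, C9 with its acetoxy group and C3 with its own group end up as neighbours in a six-membered ring, and the one ring double bond lies between C6 and C8.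

What differs stands directly on C3, an atom of the new C9-C3 bond. The four alkenes are `[CH2:7]=[CH:3][N+](=O)[O-]`, the nitro member; `[CH2:7]=[CH:3]C#N`, the cyano member; `[CH2:7]=[CH:3]C(=O)OC`, the methoxycarbonyl member; and `[CH2:7]=[CH:3]C=O`, the formyl member. Let us sort them by the atom bonded to C3. The nitro member stands alone there, with a nitrogen that carries a formal positive charge, and the other three have a carbon in that place. Among those three, the cyano carbon is triple-bonded to nitrogen, while the methoxycarbonyl and formyl members pair up with a carbon double-bonded to oxygen. That carbonyl carbon bears a methoxy oxygen in one case and a hydrogen in the other.

What would one expect from these drawings alone? The forecaster reasoned that the comparison would come down to how strongly the group on C3 would lower the lowest unoccupied orbital of the alkene. The forecaster expected that the nitro group would be the strongest acceptor and that the nitro barrier would be the lowest. The forecaster judged that the formyl group would come next with no donor attached to its carbonyl carbon. The forecaster reasoned that the methoxy oxygen would donate into its carbonyl and that this would put the methoxycarbonyl barrier above the formyl barrier. The forecaster expected that the linear cyano group would interact less effectively with the alkene and that the cyano barrier would be the highest of the four.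

Time to bring in the calculation. What follows is electronic energy at ωB97M-V/def2-TZVP on geometries from B3LYP-D3(BJ)/def2-SVP in the gas phase wherever nothing else is named, with each barrier counted from the separated molecules. The members are compared by their exo transition states, and the endo ones are left out. The barriers come next. The blind forecast that the barriers would rise in the order the nitro member, the formyl member, the methoxycarbonyl member and the cyano member does not hold: in rising order of the barrier in electronic energy above the separated molecules at ωB97M-V/def2-TZVP//B3LYP-D3(BJ)/def2-SVP in the gas phase: the nitro member, 13.3 kcal/mol, and the methoxycarbonyl member, 14.3 kcal/mol, about the same; the formyl member, 17.0 kcal/mol; the cyano member, 19.6 kcal/mol. Across the series the calculation spans a range of 6.3 kcal/mol between the lowest and the highest value of the barrier in electronic energy above the separated molecules at ωB97M-V/def2-TZVP//B3LYP-D3(BJ)/def2-SVP in the gas phase in the series. Beside it we note a range of 7.9 kcal/mol between the lowest and the highest value of the barrier in electronic energy above the separated molecules at B3LYP-D3(BJ)/def2-SVP in the gas phase in the series.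

What else moves from member to member along with these barriers? We ask about one quantity at a time, and the reaction energy goes on the board now. In rising order of the reaction energy in electronic energy between the separate, relaxed molecules of the two sides at ωB97M-V/def2-TZVP//B3LYP-D3(BJ)/def2-SVP in the gas phase: the nitro member, -49.5 kcal/mol; the cyano member, -47.5 kcal/mol, and the methoxycarbonyl member, -47.5 kcal/mol, about the same; the formyl member, -45.6 kcal/mol. Does the reaction energy go along with the barrier here? Among the four members, in three of the four pairs that differ in both, the lower barrier in electronic energy above the separated molecules at ωB97M-V/def2-TZVP//B3LYP-D3(BJ)/def2-SVP in the gas phase goes with the lower reaction energy between the separate, relaxed molecules of the two sides, in the other one with the higher; in one further pair the barrier differs though the reaction energy does not.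

Now the lengths of the two new bonds at the transition state, written in two columns side by side. In rising order of the length of C4-C7 at the transition state: the formyl member, 2.03 Å; the methoxycarbonyl member, 2.08 Å, and the nitro member, 2.08 Å, and the cyano member, 2.10 Å, about the same. In rising order of the length of C9-C3 at the transition state: the cyano member, 2.47 Å, and the methoxycarbonyl member, 2.49 Å, about the same; the nitro member, 2.55 Å; the formyl member, 2.63 Å. And the C9-C3 distance at the transition state: does it go along with the barrier? Among the four members, in two of the four pairs that differ in both, the lower barrier in electronic energy above the separated molecules at ωB97M-V/def2-TZVP//B3LYP-D3(BJ)/def2-SVP in the gas phase goes with the shorter C9-C3 distance at the transition state, in the other two with the longer: the two do not go one way together; in one further pair the barrier differs though that distance does not.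

We turn to the bond orders. By bond order is meant the Wiberg bond order in the IAO basis, at B3LYP-D3(BJ)/def2-SVP. With that settled, we can walk through how far each new bond has come, pair by pair. C4-C7 has covered 44% of the way to its product bond order at the transition state of the nitro member, and C9-C3 has covered 19% of the way to its product bond order. On the board beside that pair, C4-C7 has covered 47% of the way to its product bond order at the transition state of the formyl member, while C9-C3 has covered 20% of the way to its product bond order. The third pair goes underneath: C4-C7 has covered 45% of the way to its product bond order at the transition state of the methoxycarbonyl member, and C9-C3 has covered 24% of the way to its product bond order. The fourth completes the column: C4-C7 has covered 43% of the way to its product bond order at the transition state of the cyano member, and C9-C3 has covered 25% of the way to its product bond order. As for where the saddle point sits on the path, the transition state is early in all four members.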